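Bonds to track in `C[C:3]1(C)[C:8](=O)[CH:1]=[C:7]1[N+](=O)[O-]>>C[C:3](C)=[C:7]([N+](=O)[O-])[CH:1]=[C:8]=O`: C8-C3 breaks, it is the only bond that breaks, and no new bond forms between atoms that were apart. Three other bonds stay in place and change order: C8-C1 rises to a double bond, C7-C3 rises to a double bond, and C1-C7 drops to a single bond.

As drawn, from left to right, this step is an electrocyclic ring opening of a cyclobutenone to a vinylketene.

Now the atoms, one at a time, left side of the arrow to begin with. The reactant `C[C:3]1(C)[C:8](=O)[CH:1]=[C:7]1[N+](=O)[O-]` is a four-membered ring of carbon atoms, going round as C3, C8, C1, C7 and back to C3. C3 is the saturated corner: it carries two methyl groups and no hydrogen, and its ring neighbours are C8 and C7. C8 is the carbonyl carbon, double-bonded to its oxygen, with C3 and C1 as its other two neighbours. C1 carries the one hydrogen on the ring and is double-bonded to C7. C7 carries the nitro group, drawn with a positive nitrogen and a negative oxygen, and its ring neighbours are C1 and C3. Note that C7 and C8 are not bonded to each other: each is bonded to both C1 and C3.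

So, for the two ends of the breaking bond: C3 bears the two methyl groups, and C8 bears the carbonyl oxygen. The nitro group stands on neither end. It is on C7, a direct neighbour of C3 and of C1.

Right side of the arrow: the product `C[C:3](C)=[C:7]([CH:1]=[C:8]=O)[N+](=O)[O-]` has no ring, just a chain running C3, C7, C1, C8 and ending in the oxygen. C3 has both methyl groups and is double-bonded to C7. C7 has the nitro group and a single bond to C1. C1 has its hydrogen and a double bond to C8. C8 now carries two double bonds, one to C1 and one to the oxygen, and has no bond to C3. The carbon-oxygen bond at C8 is drawn double on both sides, and the nitro group is drawn the same on both sides. One molecule goes in, one comes out, with the same atoms.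

At B3LYP-D3(BJ)/def2-SVP in the gas phase: electronic energies, counted from the minimum at the reactant end of the path; a bond's progress is the share made of its change in Wiberg bond order between the path's two ends. 24.6 kcal/mol is the barrier, -7.7 kcal/mol the reaction energy. The saddle point has C8-C3 at 2.08 Å (bond order 0.41). At the saddle point the breaking bond has come 56% of its way; its class, 632 steps computed alike, has a median of 59%, with eight of ten from 56% to 63%: this step lies at the lower edge of that span, within a point of its end. Halved at the median of their reaction energies, -1.5 kcal/mol, these steps show a median of 58% at the saddle points of the half with the lower reaction energies and of 60% in the other half: in this class the bonds have come less far at the saddle points of the steps with the lower reaction energies; this step is of the half with the lower reaction energies. The 87 classes computed alike, cut in three by their median reaction energies: in the most downhill third (-107.9 kcal/mol to -31.5 kcal/mol) the classes' saddle points lie at a median of 27%, in the middle third at 39%, in the third at the uphill end (-9.5 kcal/mol to +39.7 kcal/mol) at 51%; this step's class, at -1.5 kcal/mol, is of the last third; for related steps textbooks know this direction, the more downhill the earlier the saddle point, as the Hammond postulate. A next step of this step's class has 4 points to allow for around the class's median: eight of ten or more of its steps keep within that; less far the lower that next step's reaction energy.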